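`C/[C:9](C1OCCO1)=[S+:5]\[O-:6].FC(F)(F)[C:7]#[CH:4]>>C[C@@:9]1(C2OCCO2)[S:5][O:6][CH:4]=[C:7]1C(F)(F)F`

`C/[C:9](C1CC1)=[S+:5]\[O-:6].FC(F)(F)[C:7]#[CH:4]>>C[C@@:9]1(C2CC2)[S:5][O:6][CH:4]=[C:7]1C(F)(F)F`

Each of the two reactions drawn here, read from left to right, is a 1,3-dipolar cycloaddition of a sulfine (a thiocarbonyl oxide) to an alkyne.

One group separates the 1,3-dioxolan-2-yl member from the cyclopropyl member: the group on C9. In the 1,3-dioxolan-2-yl member, that group is a ring of five atoms, three carbons and two oxygens, joined to C9 through the ring carbon that stands between the two oxygens. In the cyclopropyl member, it is a ring of three carbons. C9 is a reacting atom, and the group stands directly on it. C9 also carries a methyl group and is double-bonded to S5, which bears the positive charge. S5 is in turn bonded to O6, which bears the negative charge. The alkyne partner is common to both members: its triple bond joins C7, which bears a trifluoromethyl group, to C4, which bears a hydrogen.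

Two bonds form in both members: C9-C7 and O6-C4. C9-S5 drops to a single bond, and C7-C4 is drawn as a double bond in the product. Each product is a neutral five-membered ring made of C9, S5, O6, C4 and C7, with sulfur and oxygen bonded to each other. In that ring, C9 has four different neighbours: the methyl group, the varied group, S5 and C7. The trifluoromethyl group stays on C7, and the hydrogen stays on C4.

Either member's barrier starts from the separated molecules; both kinds of energy rest on the geometries computed at B3LYP-D3(BJ)/def2-SVP, and the harmonic frequencies are computed there too; the barriers are given at B3LYP-D3(BJ)/def2-SVP, in the gas phase, all of them; a gap is called only where it is larger than 1.0 kcal/mol; a free energy here means 298.15 K and an ideal gas at 1 atm for every molecule; at the saddle point the two molecules move as one: of two molecules' translation and rotation only one molecule's is left, and the free energy counts that loss where the electronic energy does not.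

In electronic energy one finds a barrier of 8.7 kcal/mol for the 1,3-dioxolan-2-yl member and of 7.3 kcal/mol for the cyclopropyl member, a gap of 1.4 kcal/mol with the cyclopropyl member as the lower.

The barriers in free energy are 22.8 kcal/mol for the 1,3-dioxolan-2-yl member and 20.9 kcal/mol for the cyclopropyl member; the gap is 1.9 kcal/mol, and the lower barrier is the cyclopropyl member's.

From electronic energy to free energy the 1,3-dioxolan-2-yl member's barrier moves by +14.1 kcal/mol and the cyclopropyl member's by +13.6 kcal/mol; the cyclopropyl member's barrier less the 1,3-dioxolan-2-yl member's makes a gap of -1.4 kcal/mol before the change and of -1.9 kcal/mol after, a move of 0.5 kcal/mol.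

Over 562 counted pairs, made of 457 reactions of this class, the sizes of the moves have these medians: 13.5 kcal/mol for a barrier, 0.4 kcal/mol for a gap; for eight of ten gaps the move is 0.7 kcal/mol or less; where the gap is called in electronic energy, in 276 pairs, the order holds in free energy in 221, turns in none and is too close to call in 55; this pair is one of those counted.

With a further pair of the class in view, carry the gap over from electronic energy to free energy unchanged and allow 0.7 kcal/mol, which covers eight cases of ten; against a gap's 0.4 kcal/mol, a barrier's own median move is 13.5 kcal/mol: twice as much or more; how true the harmonic treatment is lies outside these numbers.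

For this pair the gap's move is 0.5 kcal/mol: within the 0.7 kcal/mol that covers eight cases of ten; the cyclopropyl member has the lower barrier in electronic energy and in free energy alike: the order holds.

How often such an estimate holds was counted on some computed cases of the class; for further cases it may hold less often.

The def2-SVP basis is too small for the bonds of oxidised sulfur. B3LYP-D3(BJ)/def2-SVP puts the electronic barriers too low: on the same geometries ωB97M-V/def2-TZVP gives 19.8 kcal/mol for the 1,3-dioxolan-2-yl member and 18.2 kcal/mol for the cyclopropyl member.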